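The bonds to make in `[CH:2]#[N+:9][S-:1].CO[C:3]1=[CH:5]CCC1=O>>CO[C@:3]12C(=O)CC[C@H:5]1[CH:2]=[N:9][S:1]2` are C2-C5 and S1-C3. Nothing has to break outright: C5-C3 drops to a single bond, and C2-N9, drawn triple on the left, stands double on the right. The new ring holds S1, N9, C2, C5 and C3.

As drawn, from left to right, this step is a 1,3-dipolar cycloaddition of a nitrile sulfide to an alkene.

Partner A is `[CH:2]#[N+:9][S-:1]`, which bears S1, C2 and N9, and partner B is `CO[C:3]1=[CH:5]CCC1=O`, which bears C3 and C5.

Now the surroundings of the reacting atoms. In partner A, C2 carries one hydrogen, N9 stands in the middle with the formal plus charge, and S1 stands at the end with the formal minus charge. In partner B, C3 carries the methoxy group and is joined to the ketone carbon of the ring, while C5 carries one hydrogen and is joined to a ring methylene. So the two alkene carbons differ in what they carry, and the two ends of partner A differ as well. Do C2-C5 and S1-C3 grow at one pace, or does one of them run ahead, and which?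

The geometry of the saddle point comes first. The optimised structure has lengths of 2.22 Å for C2-C5 and 3.17 Å for S1-C3 at the transition state. For comparison, the path ends with a C2-C5 distance of 1.51 Å at the product end of the path and an S1-C3 distance of 1.91 Å.

How far has each bond come? Charges are IAO charges and bond orders are Wiberg bond orders in the IAO basis, at B3LYP-D3(BJ)/def2-SVP. The calculation finds C2-C5 with a bond order of 0.28 at the transition state and S1-C3 with a bond order of 0.10. C2-C5 has made 28% of its change in bond order, and S1-C3 has made 12% of its change in bond order. Along the path S1-C3 lags behind C2-C5.

Is there an intermediate on the way, and where does the saddle point lie between the two ends? Along the path the bonds change in one stage, and this is an early transition state.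

Which partner gives electrons at this point? Partner B has given up 0.04 e of charge at the transition state, and partner A has taken up 0.04 e of charge at the transition state.

Energies enter from here on. What follows is electronic energy at ωB97M-V/def2-TZVP on geometries from B3LYP-D3(BJ)/def2-SVP in the gas phase wherever nothing else is named, with each barrier counted from the complex of the two partners. Which pair of frontier orbitals lies closer? The gap from the HOMO of partner A to the LUMO of partner B at B3LYP-D3(BJ)/def2-SVP, 4.9 eV, is smaller than the gap from the HOMO of partner B to the LUMO of partner A at B3LYP-D3(BJ)/def2-SVP, 5.7 eV.

What does it cost to bend each partner into shape? The electronic distortion energy of partner A at B3LYP-D3(BJ)/def2-SVP in the gas phase, 9.0 kcal/mol, is larger than that of partner B, 4.6 kcal/mol. Against this cost stands an electronic interaction energy of -14.0 kcal/mol between the two distorted partners at the transition state at B3LYP-D3(BJ)/def2-SVP in the gas phase.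

How high is the step? The climb comes out as an 11.6 kcal/mol barrier in electronic energy above the complex of the two partners at ωB97M-V/def2-TZVP//B3LYP-D3(BJ)/def2-SVP in the gas phase.

Where does the step end, with the new ring closed and both bonds in place? The path closes with a reaction energy in electronic energy between the minima at the two ends of the path at ωB97M-V/def2-TZVP//B3LYP-D3(BJ)/def2-SVP in the gas phase that comes to -41.9 kcal/mol.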